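`C=CC[N+:2](=[CH2:3])[O-:1].C[C:5]#[C:6]CO`

Before any number is quoted for this reaction, it pays to ask what the number is a number of. Begin with the ring in which the bonds change: O1, N2, C3, C6 and C5, five reacting atoms in a ring at the transition state. Three of them come from `C=CC[N+:2](=[CH2:3])[O-:1]`, where N2 carries a formal positive charge, O1 a formal negative one, and C3 is a methylene end. The other two are the triple-bonded carbons of `C[C:5]#[C:6]CO`; C5 bears the methyl group and C6 the hydroxymethyl group. C3-C6 forms and O1-C5 forms. C3-N2 drops to a single bond, and C6-C5 goes from triple to double as drawn. The result is `C=CC[N:2]1[CH2:3][C:6](CO)=[C:5](C)[O:1]1`, a five-membered ring with the allyl group still on nitrogen.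

So much can be read from the drawings. What has to be known next? How high does the saddle point lie, and above what? Which kind of energy is meant, in which medium, and by which method?

A convention has to be fixed before an answer means anything: the level is ωB97M-V/def2-TZVP//B3LYP-D3(BJ)/def2-SVP in the gas phase and the energies are given in electronic energy, unless something else is named; a barrier is counted from the separated molecules. With that settled, the calculation gives a barrier in electronic energy above the separated molecules at ωB97M-V/def2-TZVP//B3LYP-D3(BJ)/def2-SVP in the gas phase that comes to 11.8 kcal/mol.

Is that the one figure for this saddle point? From where else can the count begin? The same saddle point also has a barrier in electronic energy above the complex of the two partners at ωB97M-V/def2-TZVP//B3LYP-D3(BJ)/def2-SVP in the gas phase that comes to 19.4 kcal/mol. How far apart do the two zeros lie at the level of the geometry itself? There, counted from the complex of the two partners the barrier in electronic energy at B3LYP-D3(BJ)/def2-SVP in the gas phase is 12.0 kcal/mol higher than counted from the separated molecules. The depth of the complex is no sharp number here: in a double-zeta basis close partners borrow each other's basis functions, and that lowers both the complex and the transition state by a few kcal/mol against the separated molecules.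

What does a change of method do while the geometries stay fixed? Side by side, the barrier in electronic energy above the separated molecules in the gas phase, always with the saddle point and the minima on both sides as optimised at B3LYP-D3(BJ)/def2-SVP, comes to 7.1 kcal/mol at B3LYP-D3(BJ)/def2-SVP, 13.4 kcal/mol at B3LYP/6-31G(d), 11.5 kcal/mol at B3LYP-D3(BJ)/def2-TZVP, 8.7 kcal/mol at M06-2X/6-31G(d) and 11.8 kcal/mol at ωB97M-V/def2-TZVP. Each can also be set against the geometry's own level. For one, going from B3LYP-D3(BJ)/def2-SVP to B3LYP/6-31G(d)//B3LYP-D3(BJ)/def2-SVP, in electronic energy in the gas phase, raises the barrier, counted from the separated molecules, by 6.2 kcal/mol. With the triple-zeta basis, going from B3LYP-D3(BJ)/def2-SVP to B3LYP-D3(BJ)/def2-TZVP//B3LYP-D3(BJ)/def2-SVP, in electronic energy in the gas phase, raises the barrier, counted from the separated molecules, by 4.4 kcal/mol. For the remaining functional, going from B3LYP-D3(BJ)/def2-SVP to M06-2X/6-31G(d)//B3LYP-D3(BJ)/def2-SVP, in electronic energy in the gas phase, raises the barrier, counted from the separated molecules, by 1.6 kcal/mol.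

Last comes the medium: what does a continuum around the molecules do to the count? For acetonitrile, going from the gas phase to a conductor-like polarizable continuum model of acetonitrile at B3LYP-D3(BJ)/def2-SVP, in electronic energy, raises the barrier, counted from the separated molecules, by 3.5 kcal/mol, and going from the gas phase to the SMD (solvation model based on density) continuum model of acetonitrile at B3LYP-D3(BJ)/def2-SVP, in electronic energy, raises the barrier, counted from the separated molecules, by 3.3 kcal/mol. For toluene, going from the gas phase to a conductor-like polarizable continuum model of toluene at B3LYP-D3(BJ)/def2-SVP, in electronic energy, raises the barrier, counted from the separated molecules, by 1.9 kcal/mol, and going from the gas phase to the SMD (solvation model based on density) continuum model of toluene at B3LYP-D3(BJ)/def2-SVP, in electronic energy, raises the barrier, counted from the separated molecules, by 2.1 kcal/mol.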